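Given `COC(=O)[C:7]#[N+:4][S-:5].c1cc([C:8]2=[CH:3]CCC2)co1>>COC(=O)[C:7]1=[N:4][S:5][C@@H:3]2CCC[C@:8]12c1ccoc1`, which bonds change, and how high is the barrier of this addition across the calculated settings?

The methyl ester group sits directly on C7, the carbon end of a nitrile sulfide in which C7 is triply bonded to N4 and N4 carries S5. As drawn, N4 bears a formal positive charge and S5 a formal negative charge, so the unit is neutral overall and has C7 and S5 as its two ends. In the other partner, a cyclopentene ring has its double bond between C3 and C8. C3 carries one hydrogen and a ring methylene group. C8 carries a ring methylene group and a furan ring, joined through the furan carbon one atom removed from the oxygen. No hydrogen stands on C8.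

The two ends of the nitrile sulfide meet the two ends of this double bond, and the product as drawn says which meets which: C7 bonds to C8 and S5 bonds to C3. Two bonds form in this one step, C7-C8 and S5-C3. C7-N4, a triple bond in the reactant, is a double bond in the product, and C8-C3 drops to a single bond. N4 and S5 carry no formal charge in the product. The product is bicyclic: a five-membered ring holding one nitrogen and one sulfur shares an edge with the cyclopentane ring. C8 ends with four carbon neighbours: C7, C3, a ring methylene carbon and a furan carbon. C3 and C8 are stereocentres in the product as drawn, and the furan ring and the ester group come through unchanged.

No structure was relaxed in a solvent: each number there rests on single points at the gas-phase geometries and is set against the gas phase; energies are electronic, at B3LYP-D3(BJ)/def2-SVP, the barrier counted from the complex of the two partners; 0.5 kcal/mol or less counts as about the same. For this addition the calculation finds a barrier of 13.4 kcal/mol in the gas phase. The ester group and the furan ring stand on C7 and C8, the first pair of atoms named above. In the conductor-like model acetonitrile raises the barrier by 0.2 kcal/mol and toluene raises it by 0.1 kcal/mol: both count as about the same as in the gas phase. S5 and C3 are the other pair of atoms that join. In SMD acetonitrile raises the barrier by 0.9 kcal/mol and toluene raises it by 1.1 kcal/mol. C3 keeps its one hydrogen in the product. Between the conductor-like model and SMD the barrier differs most for toluene: by 1.0 kcal/mol, SMD's being the higher. The charges are IAO charges. The labelled atoms as drawn are C7, the nitrile carbon bearing the ester group, N4 and S5 of the same unit, and C3 and C8 of the ring double bond; at them C7-C8 and S5-C3 form, C7-N4 goes from a triple to a double bond, and C8-C3 drops to a single bond. Signs aside, the labelled atoms bear about as much charge at the transition state as at the reactant end of the path. Of every 100 steps computed alike whose labelled atoms bear about as much charge, signs aside, at the transition state, acetonitrile in the conductor-like model lowers the barrier in 46, leaves it about the same in 36 and raises it in 18: this step is one of the 36 with about the same barrier; in SMD acetonitrile raises this step's barrier.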